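In `O=C[CH2:5][C@H:2](C(F)(F)F)[O:3][CH:4]=[O:7]`, C2 bears a trifluoromethyl group and the formate oxygen O3, and the neighbouring C5 bears an aldehyde group and the hydrogen H5. The step is drawn as `O=C[CH2:5][C@H:2](C(F)(F)F)[O:3][CH:4]=[O:7]>>O=C/[CH:5]=[CH:2]/C(F)(F)F.[O:3]=[CH:4][OH:7]`. The step drawn here, read from left to right, is an ester pyrolysis (syn elimination of an acid from a carboxylic or carbonic ester). H5 passes from C5 to O7: H5-O7 forms, and H5-C5 and C2-O3 break. C5-C2 rises to a double bond, O3-C4 rises to a double bond, and C4-O7 drops to a single bond. The products are `O=C/C=C/C(F)(F)F` and `O=CO`. The transition state is s-cis, and its reacting atoms form a ring of six atoms.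

The forecaster reasoned that the aldehyde group would make H5 acidic and would stabilise partial negative charge on C5. The new double bond would be conjugated with the aldehyde, and both effects should lower the barrier below that of a simple alkyl formate. The trifluoromethyl group should destabilise positive charge developing on C2 as C2-O3 lengthens, and it should raise the barrier. The forecaster concluded that the two effects would partly cancel and that the aldehyde group would have the stronger effect. For the reaction energy, the forecaster reasoned that trading C2-O3 and H5-C5 for H5-O7 and a pi bond would normally cost a little energy. Conjugation of the trans alkene with the aldehyde should offset this cost, and the trifluoromethyl group should sit better on a double-bond carbon. The forecaster judged the step to be near thermoneutral and slightly uphill.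

What follows is electronic energy at ωB97M-V/def2-TZVP on geometries from B3LYP-D3(BJ)/def2-SVP in the gas phase, with each barrier counted from the reactant at its lowest located minimum, wherever nothing else is named. The calculation finds a barrier that comes to 44.4 kcal/mol in electronic energy above the reactant at its lowest located minimum at ωB97M-V/def2-TZVP//B3LYP-D3(BJ)/def2-SVP in the gas phase. As for the height of this climb, the blind forecast of 41.0 kcal/mol for the barrier in electronic energy above the reactant at its lowest located minimum at ωB97M-V/def2-TZVP//B3LYP-D3(BJ)/def2-SVP in the gas phase came out 3.4 kcal/mol too low. Zero-point energy is the vibrational energy that a molecule retains in its lowest vibrational state. Including it leaves a barrier that comes to 41.1 kcal/mol in electronic energy with zero-point energy above the reactant at its lowest located minimum at ωB97M-V/def2-TZVP//B3LYP-D3(BJ)/def2-SVP in the gas phase. Next comes a barrier that comes to 40.9 kcal/mol in enthalpy above the reactant at its lowest located minimum at ωB97M-V/def2-TZVP//B3LYP-D3(BJ)/def2-SVP in the gas phase. The saddle point then stands at a barrier that comes to 41.4 kcal/mol in free energy (harmonic, 1 atm) above the reactant at its lowest located minimum at ωB97M-V/def2-TZVP//B3LYP-D3(BJ)/def2-SVP in the gas phase. Treating the low modes after Grimme gives a barrier that comes to 41.4 kcal/mol in free energy (low modes after Grimme, 1 atm) above the reactant at its lowest located minimum at ωB97M-V/def2-TZVP//B3LYP-D3(BJ)/def2-SVP in the gas phase. Changing the standard state gives a barrier that comes to 41.4 kcal/mol in free energy (harmonic, 1 M) above the reactant at its lowest located minimum at ωB97M-V/def2-TZVP//B3LYP-D3(BJ)/def2-SVP in the gas phase. With both changes, the step has a barrier that comes to 41.4 kcal/mol in free energy (low modes after Grimme, 1 M) above the reactant at its lowest located minimum at ωB97M-V/def2-TZVP//B3LYP-D3(BJ)/def2-SVP in the gas phase.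

The path ends at a reaction energy of 7.7 kcal/mol in electronic energy between the minima at the two ends of the path at B3LYP-D3(BJ)/def2-SVP in the gas phase. The step has a reaction energy of 9.1 kcal/mol in electronic energy between the minima at the two ends of the path at ωB97M-V/def2-TZVP//B3LYP-D3(BJ)/def2-SVP in the gas phase. The two sides show a reaction energy of 16.8 kcal/mol in electronic energy between the separate, relaxed molecules of the two sides at ωB97M-V/def2-TZVP//B3LYP-D3(BJ)/def2-SVP in the gas phase. The blind forecast of 6.0 kcal/mol for the reaction energy in electronic energy between the separate, relaxed molecules of the two sides at ωB97M-V/def2-TZVP//B3LYP-D3(BJ)/def2-SVP in the gas phase came out 10.8 kcal/mol too low.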